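`[H]/N=[C:4](\C)[C:2](=C)[C:9](O)=[O:3]`

Structures first. Both molecules share one skeleton: C2 carries a methylene end and is bonded to C4 and C9, C4 carries a methyl group and a double bond to nitrogen, and C9 has a double bond to O3. They differ only in the third group on C9: a hydroxy group in `[H]/N=C(\C)C(=C)C(=O)O`, a hydrogen in `[H]/N=C(\C)C(=C)C=O`. Everything else is identical.

The step, drawn for the hydroxy member: `[H]/N=[C:4](\C)[C:2](=C)[C:9](O)=[O:3]>>[H]/N=[C:4](\C)[O:3][C:9](O)=[C:2]=C`. C4 moves from C2 to O3: C4-O3 forms, C2-C4 breaks, C9-O3 drops to a single bond and C9-C2 rises to a double bond, leaving an allene unit in the product. The reacting atoms form a ring of four atoms at the transition state. The varied group sits directly on C9, an atom whose bonds change in this step, and O3 and C2 are its neighbours.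

The forecaster reasoned that the hydroxyl lone pair would donate into the carbonyl of the carboxylic acid. It thought that this stabilisation of the reactant would be largely lost on the way to the transition state. The forecaster argued that the aldehyde carbon has no such help, so its carbonyl should be easy to disrupt. It also expected the hydroxyl to make O3 slightly less nucleophilic. The forecaster concluded that the hydrogen member would have the lower barrier, and it guessed a definite size for the gap.

Barriers are counted from the minimum at the reactant end of the path; unless something else is named they are given in electronic energy, in the gas phase, at ωB97M-V/def2-TZVP//B3LYP-D3(BJ)/def2-SVP. The blind forecast that the hydrogen member would have the lower barrier holds: the barrier in electronic energy above the minimum at the reactant end of the path at ωB97M-V/def2-TZVP//B3LYP-D3(BJ)/def2-SVP in the gas phase for the hydrogen member, 79.5 kcal/mol, is lower than that for the hydroxy member, 83.5 kcal/mol. On the size of the gap, the blind forecast of 3.0 kcal/mol for the gap by which the hydrogen member would lie below the other, both barriers taken in electronic energy above the minimum at the reactant end of the path at ωB97M-V/def2-TZVP//B3LYP-D3(BJ)/def2-SVP in the gas phase, came out 1.0 kcal/mol too small, which counts as a hit. Stated from one member to the other, the barrier in electronic energy above the minimum at the reactant end of the path at ωB97M-V/def2-TZVP//B3LYP-D3(BJ)/def2-SVP in the gas phase of the hydroxy member lies 4.0 kcal/mol above that of the hydrogen member.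

On to the transition states themselves. By bond order is meant the Wiberg bond order in the IAO basis, by charge the IAO charge, at B3LYP-D3(BJ)/def2-SVP. The group stands on C9, and O3 is bonded to C9. The next bond to ask about is the forming one, C4-O3. Here the share of its change in bond order that C4-O3 has made at the transition state of the hydrogen member, 56%, and that at the transition state of the hydroxy member, 57%, are about the same. Then the breaking bond: the share of its change in bond order that C4-C2 has made at the transition state of the hydrogen member, 53%, and the share of its change in bond order that C2-C4 has made at the transition state of the hydroxy member, 57%, are about the same. As for the position along the path, the transition state is central in both members. As for where the step ends, the reaction energy in electronic energy between the minima at the two ends of the path at ωB97M-V/def2-TZVP//B3LYP-D3(BJ)/def2-SVP in the gas phase for the hydrogen member, 29.2 kcal/mol, is lower than that for the hydroxy member, 47.6 kcal/mol.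

Now the charges on the reacting atoms, with the two members side by side. C4 is the atom in transit, and the charge on C4 at the transition state of the hydrogen member, 0.32 e, and that at the transition state of the hydroxy member, 0.33 e, are about the same. At C2, the charge on C2 at the transition state of the hydrogen member, -0.17 e, is more positive than that at the transition state of the hydroxy member, -0.22 e. At O3, the charge on O3 at the transition state of the hydroxy member, -0.36 e, is more negative than that at the transition state of the hydrogen member, -0.31 e.

Does the charge on O3 go along with the barrier here?

In this pair the lower barrier in electronic energy above the minimum at the reactant end of the path at ωB97M-V/def2-TZVP//B3LYP-D3(BJ)/def2-SVP in the gas phase goes with the less negative charge on O3 at the transition state.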